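`[NH2:2][CH:1]1[CH2:5][CH2:6][N:3](C(CCS(=O)(c2ccc3c(c2)ccc(Cl)c3)=O)=O)[CH2:7][CH2:4]1`

A: An acyl group sits on the ring nitrogen N3, and the amino group N2 sits on C1, across the ring from it: `[NH2:2][CH:1]1[CH2:5][CH2:6][N:3](C(CCS(=O)(c2ccc3c(c2)ccc(Cl)c3)=O)=O)[CH2:7][CH2:4]1`. The carbonyl of that acyl group starts a chain of methylene carbons ending at a sulfonyl group on a chloronaphthalene.

B: The moving atoms C4-C7-N3-C6-C5-C1 are the whole ring, and the chain stays outside them. What happens here is a piperidine ring leaving its chair.

A: In the chair, N2 on C1 is axial. Whether this chair is the lower of the two was not computed.

B: The forecaster reasoned that the acyl group held N3 flat and conjugated with the carbonyl, which removed some of the torsional strain a ring must build up on leaving a chair. That placed the barrier a little below the familiar cyclohexane figure, and the twist-boat penalty a little below its usual figure too. The forecaster took the starting chair to be the less favoured one, with N2 in gauche contact with axial hydrogens across the ring. Part of that strain was thought to be released as the ring twisted and N2 moved toward a pseudo-equatorial site, which brought the end point down relative to the start. The barrier gained less, as the transition region kept much of the crowding around C1 and added eclipsing along C4-C7 and C5-C6. The sulfonyl chain and the chloronaphthalene were judged passive, far from the moving atoms, and the amide was taken to stay conjugated with only minor twisting.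

A: OrbMol v2 (a neural network potential) gave both geometries and energies.

B: What did the ring do on that path?

A: From the chair the ring passes to a twist-boat.

B: What stands behind the energies?

A: The potential was fitted to ωB97M-V with def2-TZVPD.

B: The ring's puckering amplitude is 0.55 Å in the chair, 0.59 Å at the top of the barrier and 0.76 Å in the twist-boat.

A: The measure is gas-phase electronic energy, from the starting form, save where noted. The path crosses a saddle point 6.4 kcal/mol above the start in electronic energy. The path was traced from one starting conformer.

B: For the barrier in electronic energy the forecast came to 9.5 kcal/mol, 3.1 kcal/mol too high.

A: The same saddle carries 6.8 kcal/mol as the free energy of activation at 298 K (low modes treated after Grimme).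

B: And the end of the path?

A: The end lies 4.0 kcal/mol above the start in electronic energy. In free energy at 298 K the end lies at 3.6 kcal/mol against the start.

B: The forecast of 3.5 kcal/mol for end minus start in electronic energy ended up 0.5 kcal/mol too low. The twist-boat then faces a return barrier of 2.4 kcal/mol in electronic energy.

A: And N3 along the way?

B: The angle sum at N3 moves from about 360° through 360° at the top of the barrier to about 360°.

A: One limit remains on this account of the ring. Other ways out of this chair, and the other chair, were not computed.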